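The two partners are `CC(=O)O`, labelled `C[C:8](O)=[O:9]`, and `CN(N)N`, labelled `N[N:7](N)[CH3:3]`. In the acid, the carbonyl carbon C8 carries a methyl group, a hydroxyl group and the doubly bonded oxygen O9. In the other partner, the central nitrogen N7 carries two amino groups and the methyl carbon C3. The product `[CH3:3][O:9][C@@:8](C)(O)[N:7](N)N` has a tetrahedral C8 that bears methyl, hydroxyl, a methoxy group built from O9 and C3, and the nitrogen N7 with its two amino groups. Reading reactants against product, N7-C8 forms, C3-O9 forms and C3-N7 breaks, while C8-O9 drops to a single bond. The reacting atoms N7, C8, O9 and C3 close a ring of four atoms at the transition state.

From the structures alone, the forecaster reasoned that a methyl carbon passed from nitrogen to oxygen would want its two partners on opposite sides. It reasoned that a ring of four atoms could not offer this arrangement, so a costly barrier was expected. The forecaster argued that the carbon of a free acid should be a mediocre target for the nitrogen, since the hydroxyl group was thought to feed electron density into the carbonyl group. The product gives up the carbonyl double bond, so the forecaster expected a transition state close to the product side of the path. For the methyl carbon, the forecaster pictured a tight transfer in which the old bond would stretch as the new one would shorten, neither being distinctly the earlier. The forecaster thought that the nitrogen would begin to bind the carbonyl carbon beforehand, since negative charge growing on the oxygen should then pull the methyl group across. The path was therefore expected to show two stages through a single transition state.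

Two conventions are needed to follow the path: barriers are counted from the complex of the two partners; unless something else is named they are given in electronic energy, in the gas phase, at B3LYP-D3(BJ)/def2-SVP, and bond orders are Wiberg bond orders in the IAO basis.

The place to look in the middle of the path is the ring itself, with the nitrogen-carbon contact on one side and the two bonds of the methyl carbon on the other: 50% into the stretch of the path in which the bonds change, the electronic energy at B3LYP-D3(BJ)/def2-SVP in the gas phase stands at 46.7 kcal/mol above the complex of the two partners; N7-C8 is 1.66 Å long (bond order 0.62), C3-O9 is 2.41 Å long (0.05), C3-N7 is 1.78 Å long (0.83). What to watch next is the methyl carbon between its two neighbours, which leads to the top of the profile. According to the calculation, the transition state lies at 74% of the stretch of the path in which the bonds change. The climb to that point comes out as a 72.7 kcal/mol barrier in electronic energy above the complex of the two partners at B3LYP-D3(BJ)/def2-SVP in the gas phase. A single-point energy on the same geometry yields a 76.2 kcal/mol barrier in electronic energy above the complex of the two partners at ωB97M-V/def2-TZVP//B3LYP-D3(BJ)/def2-SVP in the gas phase. Concerning the height, the blind forecast of 47.0 kcal/mol for the barrier in electronic energy above the complex of the two partners at B3LYP-D3(BJ)/def2-SVP in the gas phase lies 25.7 kcal/mol under the calculated value. The blind forecast that the transition state would be late holds: judged by how far the bond changes have come, the transition state is late.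

Beyond the top, the methoxy group is the thing to inspect near the product end: 98% into the stretch of the path in which the bonds change, the electronic energy at B3LYP-D3(BJ)/def2-SVP in the gas phase stands at 47.9 kcal/mol above the complex of the two partners; N7-C8 is 1.47 Å long (bond order 0.92), C3-O9 is 1.66 Å long (0.85), C3-N7 is 2.30 Å long (0.07).

As for the sequence of the bond changes, along the path C3-O9 lags behind N7-C8. Likewise, along the path C3-N7 lags behind N7-C8. For the two bonds of the methyl carbon, the blind forecast that the two bonds would change together along the path has the numbers leaning against it: the bond orders put the breaking of C3-N7 ahead of the forming of C3-O9, though not by enough on every measure for a firm call. On the form of the profile, the forecast that the path would run in two stages does not hold: the path runs in one stage.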